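Which bonds have to be made and broken, atom by atom, in `O[CH:1]=[O:9].C=[C:4]=[C:7](C)C>>C=[C:4]1[CH:1](O)[O:9][C:7]1(C)C`? In this step a carbon-carbon bond forms, a carbon-oxygen bond forms, a carbon-carbon double bond becomes a single bond and a carbon-oxygen double bond becomes a single bond; the steps of its class, steps that start from two molecules, taken from a public data set and computed anew, all share this pattern of bonds between the same elements. For the class it counts which bonds change and which of them share an atom, nothing else in the molecules; no member has more than 10 non-hydrogen atoms.

What are the two molecules? One is formic acid, `[O:9]=[CH:1]O`: C1 bears a hydrogen, a hydroxyl group and a double bond to O9. The other is an allene, `C=[C:4]=[C:7](C)C`: C4 is the middle carbon of a chain of three, with a double bond to a methylene end and a double bond to C7, and C7 bears two methyl groups.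

Which atoms meet? C4-C1 forms, joining the middle carbon of the allene to the carbon of the acid. C7-O9 forms, joining the dimethyl-substituted end of the allene to the carbonyl oxygen. C1 and O9 are neighbours in the acid, and C4 and C7 are neighbours in the allene.

What happens to the double bonds between those neighbours? C7-C4 drops to a single bond, and C1-O9 drops to a single bond. At the saddle point the reacting atoms form a ring of four atoms.

What is new in the product? The product `C=[C:4]1[CH:1](O)[O:9][C:7]1(C)C` has a ring of one oxygen and three carbons. In it C1 bears the hydrogen and the hydroxyl group, C4 bears the double bond to the methylene end, C7 bears the two methyl groups, and O9 stands between C1 and C7.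

In this class two molecules meet at the saddle point; its barriers here are measured from the separated molecules, at B3LYP-D3(BJ)/def2-SVP, gas phase, on that level's own geometries and harmonic frequencies. At absolute zero the vibrations still hold energy, the zero-point energy; its change up to the saddle point corrects the electronic barrier. In electronic energy the barrier is 45.7 kcal/mol, with zero-point energy 45.8 kcal/mol: this step's correction comes to +0.1 kcal/mol.

181 steps counted for the class: a median correction of +1.0 kcal/mol, four in five between +0.1 kcal/mol and +2.0 kcal/mol; this step's correction lies at the lower end of that range. To estimate a further step of this class, add 1.0 kcal/mol to its electronic barrier and expect to be within 1.0 kcal/mol, as for at least four in five counted steps. Applied here the rule yields 46.7 kcal/mol, the calculation 45.8 kcal/mol; that leaves 0.9 kcal/mol, which is inside the margin.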